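Reading the drawing for what sits at the reacting atoms: `C[N:6]=[N+:3]=[N-:8].Clc1cccc([C:2]#[CH:1])c1>>C[n:6]1[n:3][n:8][c:2](-c2cccc(Cl)c2)[cH:1]1`. As drawn, from left to right, this step is a 1,3-dipolar cycloaddition of an azide to an alkyne. The left molecule is methyl azide, a chain of three nitrogens: N6 carries the methyl group, N3 in the middle carries the formal positive charge, and N8 at the free end carries the formal negative charge. The partner is a terminal alkyne. C1 is the end carbon and bears one hydrogen; C2 bears a phenyl ring with a chlorine at the meta position. Two bonds form: N6-C1 and N8-C2. Note the pairing: the methyl-bearing nitrogen bonds to the hydrogen-bearing carbon, and the free-end nitrogen bonds to the aryl-bearing carbon. The product is a neutral triazole, drawn with N6, N3, N8, C2 and C1 in one ring. In it, N6-N3 and N3-N8, each drawn double in the azide, are ring bonds, and C1-C2, drawn triple in the alkyne, is a ring bond too. Barriers are told in electronic energy, at B3LYP-D3(BJ)/def2-SVP; a barrier is counted from the separated molecules; the geometries are those optimised in the gas phase, and a solvent model enters by single-point energies on them. For this step the calculation gives a barrier of 14.7 kcal/mol in the gas phase and of 16.2 kcal/mol in a conductor-like polarizable continuum model of acetonitrile; that makes a shift of +1.5 kcal/mol. Across the 486 steps counted in this class, the shift of the barrier has +2.0 kcal/mol as its median and +1.0 kcal/mol to +3.1 kcal/mol as the span of eight in ten; this step belongs to those counted and lies within that span. When a further step of the class is taken up, add 2.0 kcal/mol to its barrier in the gas phase to estimate the one in the conductor-like model of acetonitrile; that estimate has a margin of 1.1 kcal/mol (so far does the span reach from its median); what the margin covers is the shift's spread among the counted steps, not a model's error; with 1.1 kcal/mol of margin on 2.0 kcal/mol, eight cases of ten share the sign of the shift, while its size runs from +1.0 kcal/mol to +3.1 kcal/mol. On the present step 14.7 kcal/mol plus 2.0 kcal/mol comes out at 16.7 kcal/mol; computed in the conductor-like model of acetonitrile, the barrier is 16.2 kcal/mol, so that 0.5 kcal/mol lies between the two, inside the margin; without the 2.0 kcal/mol of the rule the gap is 1.5 kcal/mol.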